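In the reactant `COC(OC)[C:6]1=[CH:10][CH2:3][S:4](=O)(=O)[CH2:2][CH:8]=[CH:7]1`, S4 carries two oxo oxygens and stands in a seven-membered ring between two methylene carbons, C2 and C3. C2 is bonded to the alkene carbon C8, and C3 is bonded to the alkene carbon C10. The ring double bonds are C10-C6 and C7-C8, and C6 bears a dimethoxymethyl group. C7, C8 and C10 each carry one hydrogen. The reaction as drawn is `COC(OC)[C:6]1=[CH:10][CH2:3][S:4](=O)(=O)[CH2:2][CH:8]=[CH:7]1>>COC(OC)/[C:6]([CH:10]=[CH2:3])=[CH:7]/[CH:8]=[CH2:2].O=[S:4]=O`. The step drawn here, read from left to right, is a cheletropic loss of sulfur dioxide from a 2,7-dihydrothiepine 1,1-dioxide to a hexa-1,3,5-triene whose middle double bond is cis along the chain. Two bonds break, C3-S4 and C2-S4, and S4 with its two oxygens becomes sulfur dioxide, `O=S=O`. C3-C10 rises to a double bond, as do C6-C7 and C8-C2. C10-C6 drops to a single bond, and C7-C8 drops to a single bond. In the open chain `[CH2:2]=[CH:8]/[CH:7]=[C:6](\[CH:10]=[CH2:3])C(OC)OC`, C2 and C3 are terminal methylene carbons, and each bears a double bond to carbon where it had a bond to sulfur. In this class one molecule passes through the saddle point; level, geometries and harmonic frequencies: B3LYP-D3(BJ)/def2-SVP, gas phase; both barriers count from the reactant at its lowest located minimum. A barrier with zero-point energy is the electronic barrier plus the change in the energy that vibrations retain at absolute zero. -2.8 kcal/mol: that is the correction of this step, whose barrier is 20.3 kcal/mol in electronic energy and 17.5 kcal/mol with zero-point energy. 109 steps counted for the class: a median correction of -2.7 kcal/mol, four in five between -3.0 kcal/mol and -2.5 kcal/mol; this step's correction lies inside that range. A margin of 0.3 kcal/mol around the electronic barrier less 2.7 kcal/mol took in at least four in five of these steps: keep it for a further step. For this step the median correction gives 17.6 kcal/mol, the computed barrier 17.5 kcal/mol: a gap of 0.1 kcal/mol, inside the margin. This step's electronic barrier is better taken from ωB97M-V/def2-TZVP, which on the same geometries gives 37.1 kcal/mol.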